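`CC(=O)[C:6](C)=[N+:2]=[N-:9].c1cc([C:8]#[CH:4])ccn1`

Start with what sits on the reacting atoms. The diazo carbon C6 carries a methyl group and an acetyl group, and the end nitrogen N9 carries no group at all. On the alkyne, C8 holds a pyridine ring, while C4 holds one hydrogen. The reaction as drawn is `CC(=O)[C:6](C)=[N+:2]=[N-:9].c1cc([C:8]#[CH:4])ccn1>>CC(=O)[C@@:6]1(C)[N:2]=[N:9][CH:4]=[C:8]1c1ccncc1`.

The step drawn here, read from left to right, is a 1,3-dipolar cycloaddition of a diazo compound to an alkyne.

C6-C8 and N9-C4 are the two new bonds, and they close a ring of five atoms. C6-N2 drops to a single bond, and the triple bond C8-C4 ends up as a double bond.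

The forecaster reasoned that the acetyl group lowers the frontier orbitals of the diazo compound and that the pyridine ring also withdraws from the alkyne. Two electron-poor partners should pair poorly, and that would keep the barrier from being low. The forecaster expected the fully substituted C6 to push the barrier up further. The forecaster expected the two new bonds to take the step downhill. It thought that the lost conjugation of the acetyl group and the new quaternary centre at C6 would temper this.

Unless something else is named, an energy here is an electronic energy at ωB97M-V/def2-TZVP on geometries from B3LYP-D3(BJ)/def2-SVP in the gas phase, and a barrier is counted from the separated molecules. For the climb to the saddle point, the calculation gives a barrier of 16.3 kcal/mol in electronic energy above the separated molecules at ωB97M-V/def2-TZVP//B3LYP-D3(BJ)/def2-SVP in the gas phase. The blind forecast of 21.0 kcal/mol for the barrier in electronic energy above the separated molecules at ωB97M-V/def2-TZVP//B3LYP-D3(BJ)/def2-SVP in the gas phase lies 4.7 kcal/mol over the calculated value.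

Now the corrections, one kind of energy at a time. Zero-point energy brings a barrier of 17.1 kcal/mol in electronic energy with zero-point energy above the separated molecules at ωB97M-V/def2-TZVP//B3LYP-D3(BJ)/def2-SVP in the gas phase. Enthalpy comes next, with a barrier of 16.6 kcal/mol in enthalpy above the separated molecules at ωB97M-V/def2-TZVP//B3LYP-D3(BJ)/def2-SVP in the gas phase. The free energy stands at a barrier of 30.1 kcal/mol in free energy (harmonic, 1 atm) above the separated molecules at ωB97M-V/def2-TZVP//B3LYP-D3(BJ)/def2-SVP in the gas phase. On the geometry's own level, going from electronic energy to free energy (harmonic, 1 atm) at B3LYP-D3(BJ)/def2-SVP in the gas phase raises the barrier, counted from the separated molecules, by 13.8 kcal/mol.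

The treatment of low modes after Grimme gives each vibration an entropy between that of a harmonic oscillator and that of a free rotor, closer to the rotor the softer the vibration, while zero-point energy and enthalpy stay harmonic. With that treatment the calculation has a barrier of 30.8 kcal/mol in free energy (low modes after Grimme, 1 atm) above the separated molecules at ωB97M-V/def2-TZVP//B3LYP-D3(BJ)/def2-SVP in the gas phase. Changing the standard state gives a barrier of 28.2 kcal/mol in free energy (harmonic, 1 M) above the separated molecules at ωB97M-V/def2-TZVP//B3LYP-D3(BJ)/def2-SVP in the gas phase. The low-mode treatment in that standard state gives a barrier of 28.9 kcal/mol in free energy (low modes after Grimme, 1 M) above the separated molecules at ωB97M-V/def2-TZVP//B3LYP-D3(BJ)/def2-SVP in the gas phase.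

The structures can also stay put while the method changes. Keeping the structures of the saddle point and of the minima on both sides as B3LYP-D3(BJ)/def2-SVP gave them, the barrier in electronic energy above the separated molecules in the gas phase is 12.0 kcal/mol at B3LYP-D3(BJ)/def2-SVP, 21.4 kcal/mol at B3LYP/6-31G(d), 15.9 kcal/mol at M06-2X/6-311+G(d,p), 18.8 kcal/mol at ωB97X-D/def2-TZVP and 16.3 kcal/mol at ωB97M-V/def2-TZVP. Going from B3LYP-D3(BJ)/def2-SVP to B3LYP/6-31G(d)//B3LYP-D3(BJ)/def2-SVP, in electronic energy in the gas phase, raises the barrier, counted from the separated molecules, by 9.4 kcal/mol. Going from B3LYP-D3(BJ)/def2-SVP to M06-2X/6-311+G(d,p)//B3LYP-D3(BJ)/def2-SVP, in electronic energy in the gas phase, raises the barrier, counted from the separated molecules, by 3.9 kcal/mol. Going from B3LYP-D3(BJ)/def2-SVP to ωB97X-D/def2-TZVP//B3LYP-D3(BJ)/def2-SVP, in electronic energy in the gas phase, raises the barrier, counted from the separated molecules, by 6.8 kcal/mol.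

That leaves the product. The path ends with a -43.4 kcal/mol reaction energy in electronic energy between the minima at the two ends of the path at ωB97M-V/def2-TZVP//B3LYP-D3(BJ)/def2-SVP in the gas phase. The geometry's own level has a -39.3 kcal/mol reaction energy in electronic energy between the minima at the two ends of the path at B3LYP-D3(BJ)/def2-SVP in the gas phase. The calculation also has a -49.9 kcal/mol reaction energy in electronic energy between the separate, relaxed molecules of the two sides at ωB97M-V/def2-TZVP//B3LYP-D3(BJ)/def2-SVP in the gas phase. The blind forecast of -38.0 kcal/mol for the reaction energy in electronic energy between the separate, relaxed molecules of the two sides at ωB97M-V/def2-TZVP//B3LYP-D3(BJ)/def2-SVP in the gas phase lies 11.9 kcal/mol over the calculated value.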